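Let us start at the reactant end, with both partners still intact. On the left of the board we draw `C=CC[N+:5](=[CH2:2])[O-:7]`, on the right `COC(=O)O[CH:8]=[CH2:4]`, and below them the ring we are heading for, `C=CC[N:5]1[CH2:2][CH2:4][C@H:8](OC(=O)OC)[O:7]1`. In the left-hand partner N5 carries a formal positive charge, is drawn with a double bond to the methylene carbon C2, and holds O7, which carries the formal negative charge; an allyl group hangs on N5 as well. In the right-hand partner the alkene runs from the methylene carbon C4 to C8, and C8 bears the oxygen of the methyl carbonate group.

Now we read off what has to change. C2-C4 forms and O7-C8 forms. That joins C2, C4, C8, O7 and N5 into a ring, so the product is a five-membered heterocycle with the carbonate on the carbon next to the ring oxygen. C2-N5 drops to a single bond, and C4-C8 drops to a single bond. The reacting atoms form a ring of five atoms at the transition state, and the arrangement we follow is the exo one.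

What do we want to know? How high is the climb? Where on the path does the transition state lie? How does each of the two new bonds stand at a given point? Is there one stage or are there several?

Two conventions go on the board, and then we walk. For the bonds, charges are IAO charges and bond orders are Wiberg bond orders in the IAO basis. For the energies, what follows is electronic energy at B3LYP-D3(BJ)/def2-SVP in the gas phase wherever nothing else is named, with each barrier counted from the complex of the two partners.

We stop at a point on the way up and look at the two gaps between the partners, carbon to carbon and oxygen to carbon: at 25% of the stretch of the path in which the bonds change the electronic energy at B3LYP-D3(BJ)/def2-SVP in the gas phase is 8.6 kcal/mol above the complex of the two partners, with C2-C4 at 2.49 Å (bond order 0.13), O7-C8 at 2.36 Å (0.12).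

Next we look for the top. In the calculation, the transition state comes at 48% of the stretch of the path in which the bonds change. Judged by how far the bond changes have come, the transition state is early. The height of that top is a barrier in electronic energy above the complex of the two partners at B3LYP-D3(BJ)/def2-SVP in the gas phase that comes to 13.6 kcal/mol. A single-point energy on the same geometry gives a barrier in electronic energy above the complex of the two partners at ωB97M-V/def2-TZVP//B3LYP-D3(BJ)/def2-SVP in the gas phase that comes to 16.7 kcal/mol.

Now the question of how each new bond moves through its own change. For the carbon-carbon contact, C2-C4 reaches half of its change at 53% of the stretch of the path in which the bonds change. For the oxygen-carbon contact, O7-C8 reaches half of its change at 62% of that stretch. As for the overall form of the profile, the path runs in one stage.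

What remains is the product end, where we look at the same two distances again, now as ring bonds: at 96% of the stretch of the path in which the bonds change the electronic energy at B3LYP-D3(BJ)/def2-SVP in the gas phase is 19.7 kcal/mol below the complex of the two partners, with C2-C4 at 1.57 Å (bond order 0.97), O7-C8 at 1.58 Å (0.85).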